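`C[C:9]1=[C:8](c2ccccn2)[C@H:2]2CC[C@@H:6]1[C:1]2=[O:4]`

The bonds that have to break are C2-C1 and C6-C1, and no atom takes on a new neighbour: `C[C:9]1=[C:8](c2ccccn2)[C@H:2]2CC[C@@H:6]1[C:1]2=[O:4]>>C[C:9]1=[CH:6]CC[CH:2]=[C:8]1c1ccccn1.[C-:1]#[O+:4]`. As drawn, from left to right, this step is a cheletropic loss of carbon monoxide from a cyclic ketone to a diene. The reactant is a bicyclic ketone. C2 and C6 are its two bridgeheads, and the carbonyl carbon C1 forms a one-atom bridge between them. A second bridge consists of C8 and C9, joined by a double bond; C8 is attached to C2 and C9 is attached to C6. The third bridge is a pair of methylene groups. The pyridine ring stands on C8 and the methyl group on C9, and both keep their places in the drawn product `C[C:9]1=[CH:6]CC[CH:2]=[C:8]1c1ccccn1`. That product is a six-membered carbon ring with two double bonds. C2-C8 rises to a double bond, C9-C6 rises to a double bond, and C8-C9 drops to a single bond. In the product C2 and C6 each carry a hydrogen, a methylene neighbour and a double bond. C1 has C2, C6 and O4 as neighbours in the ketone and O4 alone in `[C-:1]#[O+:4]`. C1-O4 is drawn double in the ketone and triple in that small molecule, which carries a formal negative charge on C1 and a formal positive charge on O4. One molecule on the left becomes two on the right.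

For the path itself, the setting, unless another is named: electronic energy, B3LYP-D3(BJ)/def2-SVP, the gas phase, with a barrier measured from the minimum at the reactant end of the path. Charges are IAO charges and bond orders are Wiberg bond orders in the IAO basis. The atoms to watch are C2, C6 and the carbon C1 between them: once 1% of the stretch of the path in which the bonds change lies behind, the electronic energy at B3LYP-D3(BJ)/def2-SVP in the gas phase has come to 11.4 kcal/mol above the minimum at the reactant end of the path; C2-C1 measures 1.56 Å (bond order 0.89), C6-C1 measures 1.65 Å (0.84). Where does the transition state lie on this stretch? 51% of the stretch of the path in which the bonds change lies before the transition state. How high does the path stand there? The calculation finds a barrier of 37.7 kcal/mol above the minimum at the reactant end of the path, in electronic energy at B3LYP-D3(BJ)/def2-SVP in the gas phase. Beside this value stands a barrier of 39.7 kcal/mol above the minimum at the reactant end of the path, in electronic energy at ωB97M-V/def2-TZVP//B3LYP-D3(BJ)/def2-SVP in the gas phase. Is the transition state early, central or late? At the transition state the two breaking bonds stand, on average, at 58% of their change in bond order; under 40% counts as early and over 60% as late, so it is central; the per cent of the stretch measures something else, the place on the way. The path runs in one stage. Beyond the transition state the atoms to read are again C1, C2 and C6: once 98% of the stretch of the path in which the bonds change lies behind, the electronic energy at B3LYP-D3(BJ)/def2-SVP in the gas phase has come to 22.1 kcal/mol above the minimum at the reactant end of the path; C2-C1 measures 2.59 Å (bond order 0.06), C6-C1 measures 2.68 Å (0.05). At 98% of that stretch the path is not yet at its end: the energy there lies 10.4 kcal/mol above the minimum at the product end of the path. In the calculation the step has a reaction energy that comes to 11.7 kcal/mol between the minima at the two ends of the path, in electronic energy at B3LYP-D3(BJ)/def2-SVP in the gas phase.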